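How high is the barrier of the step `C1CC[CH:7]=[N+:9]([O-:6])C1.CCOC[C:2]#[CH:8]>>CCOC[C:2]1=[CH:8][C@H:7]2CCCC[N:9]2[O:6]1`, how long are the two new bonds at its transition state, and where on the path does that transition state stand?

The forecaster reasoned at first sight that a reactive dipole was meeting an unactivated but accessible alkyne. As drawn, from left to right, this step is a 1,3-dipolar cycloaddition of a nitrone to an alkyne. Partner A is `[O-:6][N+:9]1=[CH:7]CCCC1`, which bears O6, C7 and N9, and partner B is `[CH:8]#[C:2]COCC`, which bears C2 and C8.

The drawn structures give the atoms their roles. In the six-membered ring of partner A, C7 carries one hydrogen and is double-bonded to N9, which bears a formal positive charge and the formally negative O6. In partner B, C8 is the terminal carbon of the triple bond and C2 the internal one, and C2 carries the methylene group of the ether chain. Two bonds form, C7-C8 and O6-C2, so a ring of five atoms closes onto the six-membered ring, and the two rings share C7 and N9. C7-N9 drops to a single bond, and C2 and C8 are joined by a double bond in the product.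

The forecaster mistook C7 for the more nucleophilic end of the dipole, which in a nitrone is the oxygen. It judged C8 to be the more electrophilic end of the alkyne. The forecaster expected the bond from O6 to C2 to stay the longer of the two new bonds at the transition state. It reasoned that forming the fused five-membered ring should be strongly exothermic, and that the transition state should therefore come early. The forecaster pictured both new bonds as still long at that point. The forecaster expected a barrier above that for an electron-poor alkene and beneath that for a thermal diene cycloaddition of unactivated partners.

The calculation settles the geometry before anything else. The path runs in one stage. For the new carbon-carbon bond, the optimised structures give C7-C8 at 1.51 Å at the product end of the path and C7-C8 at 2.16 Å at the transition state. The forecast of 2.22 Å for C7-C8 proved 0.06 Å too long, which counts as a hit. The oxygen-carbon bond comes out with O6-C2 at 1.36 Å at the product end of the path and O6-C2 at 2.14 Å at the transition state. The forecast of 2.38 Å for O6-C2 proved 0.24 Å too long.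

Next, the electronic picture of the saddle point. By bond order is meant the Wiberg bond order in the IAO basis, by charge the IAO charge, at B3LYP-D3(BJ)/def2-SVP. The two new bonds show a bond order of 0.35 for C7-C8 at the transition state and a bond order of 0.29 for O6-C2. The bonds already present among the reacting atoms show a bond order of 1.37 for C7-N9, a bond order of 2.48 for C8-C2 and a bond order of 1.22 for O6-N9. On the scale of the whole path, C7-C8 stands at 35% of its change in bond order, and O6-C2 stands at 27% of its change in bond order. The two forming bonds have made 31% of their change in bond order on average. The blind forecast that the transition state would be early holds: the transition state is early.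

Energies come last. Unless something else is named, barriers are counted from the complex of the two partners and given in enthalpy, in the gas phase, at ωB97M-V/def2-TZVP//B3LYP-D3(BJ)/def2-SVP. Partner A needs 15.0 kcal/mol of electronic energy to distort partner A into its transition-state shape at B3LYP-D3(BJ)/def2-SVP in the gas phase. Partner B needs 11.2 kcal/mol of electronic energy to distort partner B into its transition-state shape at B3LYP-D3(BJ)/def2-SVP in the gas phase. Against these stands an electronic interaction energy of -17.0 kcal/mol between the two distorted partners at the transition state at B3LYP-D3(BJ)/def2-SVP in the gas phase. The step as a whole carries a reaction energy of -45.3 kcal/mol at ωB97M-V/def2-TZVP//B3LYP-D3(BJ)/def2-SVP in the gas phase, in enthalpy, between the minima at the two ends of the path. For the height of the climb, level after level on the same structures (the saddle point and the minima on both sides, from B3LYP-D3(BJ)/def2-SVP), the barrier in enthalpy above the complex of the two partners in the gas phase reads 11.1 kcal/mol at B3LYP-D3(BJ)/def2-SVP, 12.6 kcal/mol at B3LYP/6-31G(d), 9.1 kcal/mol at PBE0-D3(BJ)/def2-SVP, 11.3 kcal/mol at PBE0-D3(BJ)/def2-TZVP and 14.4 kcal/mol at ωB97M-V/def2-TZVP. The blind forecast of 16.0 kcal/mol for the barrier in enthalpy above the complex of the two partners at ωB97M-V/def2-TZVP//B3LYP-D3(BJ)/def2-SVP in the gas phase proved 1.6 kcal/mol too high, which counts as a hit.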